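Begin with what the forecaster could see, and what it could not. It had the structures, the bonds that change, the level, the medium and the question asked. It had no number from the calculation. You get the same view. Here is the step as drawn: `O=c1o[cH:4][cH:7][cH:3][c:2]1Cl.COB(OC)[C:5]#[CH:1]>>COB(OC)[C:5]1=[CH:1][C@@H:4]2OC(=O)[C@@:2]1(Cl)[CH:3]=[CH:7]2`.

The step drawn here, read from left to right, is a Diels-Alder reaction of a 2-pyrone with an alkyne. To name the players, partner A is `O=c1o[cH:4][cH:7][cH:3][c:2]1Cl`, which bears C2, C3, C4 and C7, and partner B is `[CH:1]#[C:5]B(OC)OC`, which bears C1 and C5.

Read the labels before anything else. Partner A is a six-membered ring made of C2, C3, C7, C4, a ring oxygen and a carbonyl carbon. C2 bears the chlorine, and C4 is bonded to the ring oxygen. In partner B, C5 bears the boron with its two methoxy groups, and C1 bears a hydrogen. Two bonds must form, C2-C5 and C4-C1. In the product, C3 and C7 are joined by a double bond, and so are C5 and C1.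

What can you reason from that alone? The forecaster judged partner A to be poor in electrons. It reasoned that the chlorine on C2 would lower the frontier orbitals further. The forecaster reasoned that the boron group would draw density from partner B as well. The forecaster concluded that neither partner would donate strongly to the other. It expected a barrier above that of a classic matched pair.

What about the two new bonds? The forecaster reasoned that C2-C5 would lag, with chlorine at one end and the boron group at the other. It thought C4 the most electrophilic end of the diene. It expected C4-C1 to be appreciably shorter than C2-C5 at the transition state. And the look of the saddle point? The forecaster pictured one bond moderately advanced and the other only beginning. The forecaster concluded that the transition state would be central between reactants and product.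

Now open the calculation. For partner A it places the HOMO of partner A at -6.7 eV at B3LYP-D3(BJ)/def2-SVP and the LUMO of partner A at -2.1 eV at B3LYP-D3(BJ)/def2-SVP. Partner B comes with the HOMO of partner B at -7.7 eV at B3LYP-D3(BJ)/def2-SVP and the LUMO of partner B at -0.4 eV at B3LYP-D3(BJ)/def2-SVP. Which pairing of orbitals lies closer? The gap from the HOMO of partner B to the LUMO of partner A at B3LYP-D3(BJ)/def2-SVP, 5.6 eV, is smaller than the gap from the HOMO of partner A to the LUMO of partner B at B3LYP-D3(BJ)/def2-SVP, 6.3 eV.

How high is the climb? Barriers are counted from the complex of the two partners; unless something else is named they are given in free energy (harmonic, 1 M), in the gas phase, at ωB97M-V/def2-TZVP//B3LYP-D3(BJ)/def2-SVP. On the geometries optimised at B3LYP-D3(BJ)/def2-SVP, the saddle point's and those of the minima on both sides, the barrier in free energy (harmonic, 1 M) above the complex of the two partners in the gas phase comes to 25.2 kcal/mol at B3LYP-D3(BJ)/def2-SVP, 26.7 kcal/mol at B3LYP-D3(BJ)/def2-TZVP, 26.2 kcal/mol at M06-2X/6-31G(d), 28.6 kcal/mol at ωB97X-D/def2-SVP and 28.4 kcal/mol at ωB97M-V/def2-TZVP. The blind forecast of 27.0 kcal/mol for the barrier in free energy (harmonic, 1 M) above the complex of the two partners at ωB97M-V/def2-TZVP//B3LYP-D3(BJ)/def2-SVP in the gas phase came out 1.4 kcal/mol too low, which counts as a hit. Once over the saddle point, the path closes with a -20.5 kcal/mol reaction energy in free energy (harmonic, 1 M) between the minima at the two ends of the path at ωB97M-V/def2-TZVP//B3LYP-D3(BJ)/def2-SVP in the gas phase.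

What kind of path is this? The saddle point carries a single imaginary frequency of 519i cm-1, and the path has a single stage.

Take the geometry one bond at a time. The optimised structure has C2-C5 measuring 2.59 Å at the transition state. The forecast of 2.45 Å for C2-C5 came out 0.14 Å too short, which counts as a hit. Now the other new bond, where you find C4-C1 measuring 1.96 Å. The forecast of 2.15 Å for C4-C1 came out 0.19 Å too long. For scale, the product has C2-C5 measuring 1.54 Å at the product end of the path and C4-C1 measuring 1.52 Å.

By bond order is meant the Wiberg bond order in the IAO basis, by charge the IAO charge, at B3LYP-D3(BJ)/def2-SVP. With that settled, how far have the bonds come? The saddle point shows a bond order of 0.21 for C2-C5 at the transition state and a bond order of 0.47 for C4-C1. Around the ring you find a bond order of 1.46 for C3-C7, a bond order of 1.40 for C2-C3 and a bond order of 1.30 for C7-C4. Partner B has a bond order of 2.40 for C5-C1. And the motion across the saddle? Of the stretching of the two forming bonds in the imaginary mode, C4-C1 makes up 87%. C2-C5 stands at 22% of its change in bond order at the transition state, and C4-C1 stands at 48% of its change in bond order. The two forming bonds have made 35% of their change in bond order on average. The blind forecast that the transition state would be central does not hold: the transition state is early.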